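At the reactant end of the path nothing has yet changed, and the two partners are still whole molecules. One is `CC[CH:3]=[N+:6]=[N-:5]`, in which C3 carries an ethyl group and is drawn with a double bond to N6, while N6 holds the formal positive charge and the terminal N5 the formal negative one. The other is `C/[CH:4]=[CH:8]/C=O`, an alkene whose C4 bears a methyl group and whose C8 bears the aldehyde group. The product is `CC[C@@H:3]1[N:6]=[N:5][C@@H:8](C=O)[C@@H:4]1C`, a ring of five atoms made of C3, N6, N5, C8 and C4.

Comparing the drawings fixes what has to happen. C3-C4 forms and N5-C8 forms, and these are the two new bonds of the ring. C3-N6 drops to a single bond, and C4-C8 drops to a single bond as well. The reacting atoms form a ring of five atoms at the transition state, with the aldehyde's carbonyl group turned s-cis to the reacting C4-C8 double bond.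

The drawings leave several matters open. Do the two new bonds close in one go, or one after the other? Where along the path does the energy reach its top, and how high is that top?

Two conventions are needed for what comes next. On the electronic descriptors, charges are IAO charges and bond orders are Wiberg bond orders in the IAO basis. On the energetics, energies are given in electronic energy at B3LYP-D3(BJ)/def2-SVP in the gas phase, unless something else is named, and a barrier is counted from the complex of the two partners.

The place to look on the reactant side is the pair of gaps that must close, carbon to carbon on one edge and nitrogen to carbon on the other. In the calculation, at 24% of the stretch of the path in which the bonds change the electronic energy at B3LYP-D3(BJ)/def2-SVP in the gas phase is 9.8 kcal/mol above the complex of the two partners, with C3-C4 at 2.30 Å (bond order 0.25), N5-C8 at 2.61 Å (0.11).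

The next question is where the top of the profile lies. According to the computed path, the transition state lies at 34% of the stretch of the path in which the bonds change. The climb along this path comes out as a barrier of 11.0 kcal/mol in electronic energy above the complex of the two partners at B3LYP-D3(BJ)/def2-SVP in the gas phase. A single-point energy on the same geometries yields a barrier of 12.9 kcal/mol in electronic energy above the complex of the two partners at ωB97M-V/def2-TZVP//B3LYP-D3(BJ)/def2-SVP in the gas phase.

Beyond the top, the same two contacts remain the thing to watch, now on the product side of the stretch, along with the energy relative to the starting complex. There, at 73% of the stretch of the path in which the bonds change the electronic energy at B3LYP-D3(BJ)/def2-SVP in the gas phase is 7.2 kcal/mol below the complex of the two partners, with C3-C4 at 1.62 Å (bond order 0.91), N5-C8 at 2.08 Å (0.56).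

What remains is the question of sequence between the carbon-carbon and the nitrogen-carbon contact. The profile itself has no intermediate: the path has a single stage. Within it, along the path N5-C8 lags behind C3-C4.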